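`CCC[C:8]1=[CH:11][CH2:5][C:7](C)=[CH:10][CH2:6]1`

Which of the bonds H5-H6, H5-C5 and C6-H6 have to be made, and which have to be broken, in `CCC[C:8]1=[CH:11][CH2:5][C:7](C)=[CH:10][CH2:6]1>>CCC[c:8]1[cH:11][cH:5][c:7](C)[cH:10][cH:6]1.[H][H]`?

The step drawn here, read from left to right, is a loss of dihydrogen from a cyclohexa-1,4-diene to an arene.

H5-H6 is the one bond that forms, and it joins two hydrogens that start on different ring carbons. H5-C5 and C6-H6 are the two bonds that break.

What does the reactant `CCC[C:8]1=[CH:11][CH2:5][C:7](C)=[CH:10][CH2:6]1` carry at these atoms? Its six-membered carbon ring runs C8, C11, C5, C7, C10, C6, with C11-C8 and C10-C7 drawn as its two double bonds. C5 and C6 stand opposite each other in the ring, and both are methylene carbons: C5 bears H5 and one other hydrogen, C6 bears H6 and one other hydrogen. C8, next to C6, bears the propyl group, and C7, next to C5, bears the methyl group.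

What is new in the products? `CCC[c:8]1[cH:11][cH:5][c:7](C)[cH:10][cH:6]1` has a benzene ring over those six carbons, with C5 and C6 bearing one hydrogen each, and `[H][H]` is the dihydrogen molecule, H5 bound to H6.

Counted from the reactant at its lowest located minimum: electronic energies, gas phase, geometries from B3LYP-D3(BJ)/def2-SVP throughout. 48.8 kcal/mol at B3LYP/def2-SVP, 46.5 kcal/mol at B3LYP-D3(BJ)/def2-SVP: this step's barrier moves by -2.3 kcal/mol between the two. Eight of ten of the 100 steps of its class computed alike show a move between -2.5 kcal/mol and -1.9 kcal/mol, with a median of -2.3 kcal/mol: this step lies inside that span. A next step of this class computed alike: its barrier at B3LYP/def2-SVP plus the class's median, give or take 0.4 kcal/mol, is what to expect at B3LYP-D3(BJ)/def2-SVP: it held in eight of ten or more of these steps. Taken as it is, this step's barrier at B3LYP/def2-SVP misses the one at B3LYP-D3(BJ)/def2-SVP by 2.3 kcal/mol; once the median is added the distance is 0.0 kcal/mol (the sum: 46.5 kcal/mol): within the allowance. This step belongs to the 100 steps counted.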